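Look at the groups around the labelled atoms in this step, `C#[C:8][C:2](=O)C/[CH:7]=[C:4](/C)O>>C#[C:8][C@:4](C)(O)[C@@H:7]1C[C:2]1=O`. By its class are meant the steps of two public data sets, computed anew, that share its pattern of bonds formed, broken and changed in order between the same elements. What sits at the reacting atoms? C2 is a ketone carbon: it carries the carbonyl oxygen, a methylene group and the ethynyl group, which is attached through C8. The methylene group stands between C2 and C7. C7 carries one hydrogen and is double-bonded to C4. And C4? It bears a methyl group and a hydroxyl group, so that end of the open chain is an enol. The reactant is therefore a neutral chain with a ketone, an enol and a terminal alkyne, and it contains no ring.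

What has to change to reach the product? Four bonds change. C2-C7 forms, and C4-C8 forms. C2-C8 breaks, so the ethynyl group leaves C2 and ends up on C4. C4-C7 drops to a single bond. At the saddle point, the reacting atoms C2, C7, C4 and C8 form a ring of four atoms.

What is new in the product? It is a cyclopropanone: a ring of three carbons, made up of C2, C7 and the methylene carbon. C2 keeps its carbonyl oxygen and now has C7 as a ring neighbour. C7 keeps its hydrogen and carries C4 as a substituent on the ring. C4 is now a tertiary alcohol carbon with four single bonds, to the hydroxyl oxygen, the methyl group, C7 and the ethynyl carbon C8. The product is drawn with a defined configuration at both C4 and C7.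

The geometries come from B3LYP-D3(BJ)/def2-SVP; the barriers, electronic energies in the gas phase, count from the minimum at the reactant end of the path. Between M06-2X/def2-TZVP and ωB97M-V/def2-TZVP this step's barrier moves by +0.9 kcal/mol: from 79.6 kcal/mol to 80.5 kcal/mol. For that change the class's median is +0.8 kcal/mol over 256 steps computed alike; eight of ten lie between -0.4 kcal/mol and +2.1 kcal/mol; this step lies inside that span. What to allow for on a next step of this class computed alike: 1.3 kcal/mol around the barrier at M06-2X/def2-TZVP with the class's median added, as in eight of ten or more of these steps. This step's own sum, 80.4 kcal/mol, misses its barrier at ωB97M-V/def2-TZVP by 0.1 kcal/mol: within the allowance; without the median added the miss is 0.9 kcal/mol; this step is itself among the 256 steps counted.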